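The question: what does the transition state look like, and how high is the barrier, for `CC/[CH:2]=[N+:3](\C)[CH2-:7].C[C:6](CO)=[CH2:8]>>CC[C@@H:2]1[N:3](C)[CH2:7][CH2:8][C@@:6]1(C)CO`?

The forecaster reasoned that the dipole carried only an ethyl group on C2 and a methyl group on N3, and that its frontier orbitals should lie high. It thought that such a dipole should be very reactive even toward an alkene with no activating group.

The step drawn here, read from left to right, is a 1,3-dipolar cycloaddition of an azomethine ylide to an alkene.

Partner A is `[CH2-:7]/[N+:3](C)=[CH:2]/CC`, which bears C2, N3 and C7, and partner B is `[CH2:8]=[C:6](C)CO`, which bears C6 and C8.

Two bonds form, C2-C6 and C7-C8, and a ring of five atoms closes. C2 bears the ethyl group, N3 the methyl group and C6 a methyl group and a hydroxymethyl group, while C7 and C8 are methylene ends.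

The forecaster reasoned that C7-C8 joined two bare methylene ends, and that this bond should be the shorter one at the transition state. It reasoned that C2-C6 joined the two carbons that carry groups, and that this bond should be considerably longer. The high-lying orbitals should make the barrier low, and the groups on C6 should keep it from being smaller still. The forecaster expected an early transition state, with both new bonds stretched well beyond their final lengths.

Now to the transition state itself. The calculation locates an endo saddle point with a single imaginary frequency of 200i cm-1.

On the side of the substituted carbons, the optimised structure has a C2-C6 distance of 2.58 Å at the transition state, and the forecast of 2.40 Å for C2-C6 turned out 0.18 Å too short. The methylene side shows a C7-C8 distance of 2.52 Å, and the forecast of 2.15 Å for C7-C8 turned out 0.37 Å too short. C2-C6 at the transition state, 2.58 Å, is longer than C7-C8, 2.52 Å. The finished ring has a C2-C6 distance of 1.58 Å at the product end of the path and a C7-C8 distance of 1.55 Å.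

How far have the two forming bonds come at the saddle point? Here bond orders are Wiberg bond orders in the IAO basis and charges are IAO charges, at B3LYP-D3(BJ)/def2-SVP. The structure carries a bond order of 0.19 for C2-C6 at the transition state and a bond order of 0.23 for C7-C8. Within the two partners, the computed values are a bond order of 1.33 for C2-N3, a bond order of 1.32 for C7-N3 and a bond order of 1.66 for C6-C8. C2-C6 has made 17% of its change in bond order, and C7-C8 has made 19% of its change in bond order. On average the two forming bonds stand at 18% of their change in bond order.

The blind forecast that the transition state would be early holds: the transition state is early.

Which way does charge pass between the two molecules? The frontier orbitals come in here: the gap from the HOMO of partner B to the LUMO of partner A at B3LYP-D3(BJ)/def2-SVP, 7.0 eV, is larger than the gap from the HOMO of partner A to the LUMO of partner B at B3LYP-D3(BJ)/def2-SVP, 4.1 eV. At the saddle point, partner A has given up 0.14 e of charge at the transition state, and partner B has taken up 0.14 e of charge at the transition state.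

That leaves the energies. Unless something else is named, an energy here is an electronic energy at ωB97M-V/def2-TZVP on geometries from B3LYP-D3(BJ)/def2-SVP in the gas phase and a barrier is counted from the complex of the two partners.

The energy account opens with 4.0 kcal/mol of electronic energy to distort partner A into its transition-state shape at B3LYP-D3(BJ)/def2-SVP in the gas phase. Beside it stands 4.7 kcal/mol of electronic energy to distort partner B into its transition-state shape at B3LYP-D3(BJ)/def2-SVP in the gas phase. Set against these is an electronic interaction energy of -14.0 kcal/mol between the two distorted partners at the transition state at B3LYP-D3(BJ)/def2-SVP in the gas phase.

For the whole step, from one end to the other, the calculation gives a reaction energy of -66.8 kcal/mol in electronic energy between the minima at the two ends of the path at ωB97M-V/def2-TZVP//B3LYP-D3(BJ)/def2-SVP in the gas phase.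

For the climb itself, the computed value is a barrier that comes to 2.4 kcal/mol in electronic energy above the complex of the two partners at ωB97M-V/def2-TZVP//B3LYP-D3(BJ)/def2-SVP in the gas phase; the blind forecast of 12.0 kcal/mol for the barrier in electronic energy above the complex of the two partners at ωB97M-V/def2-TZVP//B3LYP-D3(BJ)/def2-SVP in the gas phase turned out 9.6 kcal/mol too high.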